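Which goes further by the saddle point, the bond being made or the bond being lost? The step as drawn is `CC(C)(C)[S@@:6](=O)[O:8][CH2:3][C:5](F)=[CH2:7]>>CC(C)(C)[S:6](=O)([CH2:7][C:5](F)=[CH2:3])=[O:8]`. As drawn, from left to right, this step is a [2,3] rearrangement of an allyl sulfinate to an allyl sulfone.

Take the left side. S6 carries the tert-butyl group, one doubly bound oxygen and O8. O8 is joined to the methylene carbon C3, and C3 is joined to C5, which bears the fluorine. C5 is doubly bound to the terminal methylene carbon C7. Counted along the chain, S6, O8, C3, C5 and C7 make five atoms, and the new bond joins the two ends of that chain. C7-S6 forms and C3-O8 breaks. C5-C3 rises to a double bond, C7-C5 drops to a single bond, and O8-S6 rises to a double bond. The fluorine stays on C5.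

Is there any intermediate between the two ends? The path has a single stage, and the saddle point carries a single imaginary frequency of 344i cm-1.

How long are the two bonds there? The optimised structure has C7-S6 at 2.58 Å and C3-O8 at 2.04 Å at the transition state. The ends of the path supply the scale: C3-O8 at 1.42 Å at the reactant end of the path and C7-S6 at 1.85 Å at the product end of the path.

How far has each bond come? For this question, bond orders are Wiberg bond orders in the IAO basis and charges are IAO charges, at B3LYP-D3(BJ)/def2-SVP. C7-S6 has made 27% of its change in bond order at the transition state, and C3-O8 has made 61% of its change in bond order. As for the sequence, along the path C7-S6 lags behind C3-O8.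

Where does the saddle point lie between reactant and product? The two forming and breaking bonds have made 44% of their change in bond order on average at the transition state, and the transition state is central.

What becomes of the charges on O8 and S6 on the way there? The calculation has O8 with a charge of -0.56 e at the reactant end of the path, then O8 with a charge of -0.74 e at the transition state. For sulfur, the pair is S6 with a charge of 1.18 e at the reactant end of the path and S6 with a charge of 1.37 e at the transition state.

Two questions remain: how high is the climb, and where does the step end? For the energies, the setting, unless another is named: electronic energy, ωB97M-V/def2-TZVP//B3LYP-D3(BJ)/def2-SVP, the gas phase, with a barrier measured from the minimum at the reactant end of the path. The climb comes out as a barrier of 37.8 kcal/mol at ωB97M-V/def2-TZVP//B3LYP-D3(BJ)/def2-SVP in the gas phase, in electronic energy, above the minimum at the reactant end of the path. The step closes with a -10.7 kcal/mol reaction energy at ωB97M-V/def2-TZVP//B3LYP-D3(BJ)/def2-SVP in the gas phase, in electronic energy, between the minima at the two ends of the path.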